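`COC(=O)[C:9]1=[C:5](C)[CH2:8][S:1](=O)(=O)[CH2:7]1>>COC(=O)[C:9]([C:5](C)=[CH2:8])=[CH2:7].O=[S:1]=O`

`COc1ccc([C:9]2=[C:5](C)[CH2:8][S:1](=O)(=O)[CH2:7]2)cc1>>COc1ccc([C:9]([C:5](C)=[CH2:8])=[CH2:7])cc1.O=[S:1]=O`

As drawn, from left to right, either reaction is a cheletropic loss of sulfur dioxide from a 3-sulfolene to a diene.

Both reactions start from a five-membered ring of one sulfur and four carbons, and that ring is identical in the two members apart from a single substituent. Sulfur S1 bears two oxygens, each drawn with a double bond, and is bonded to the methylene carbons C7 and C8. C7 is bonded to C9, C8 is bonded to C5, and C5-C9 is the ring's carbon-carbon double bond. C5 carries a methyl group. In each reaction two bonds break, C8-S1 and C7-S1, and S1 leaves with its two oxygens. No pair of atoms that stands apart in the ring becomes bonded. Along the remaining four-carbon chain, C8-C5 rises to a double bond, C9-C7 rises to a double bond, and C5-C9 drops to a single bond. The one group that is changed stands on C9. In the methoxycarbonyl member it is an ester group, bonded to C9 through its carbonyl carbon; in the 4-methoxyphenyl member it is a benzene ring, bonded to C9 through one ring carbon and carrying a methoxy group on the opposite ring carbon. C9 keeps its neighbours, and both of its bonds within the ring change order. It stands next to C7, which loses its bond to S1. The products are sulfur dioxide and an open-chain diene with methylene ends C7 and C8, the methyl group on C5 and the changed group on C9.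

No structure is optimised anew in the solvent model: the geometries are the gas-phase ones; the two barriers have one kind of zero: the reactant at its lowest located minimum; every barrier below is an electronic energy at B3LYP-D3(BJ)/def2-SVP; gaps of 1.0 kcal/mol or less are left uncalled.

For the methoxycarbonyl member the barrier in the gas phase is 22.4 kcal/mol, for the 4-methoxyphenyl member it is 20.7 kcal/mol; the gap is 1.7 kcal/mol, and the lower barrier is the 4-methoxyphenyl member's.

The methoxycarbonyl member comes to a barrier of 24.5 kcal/mol in a conductor-like polarizable continuum model of acetonitrile, the 4-methoxyphenyl member to one of 22.3 kcal/mol; the 4-methoxyphenyl member's is the lower by 2.2 kcal/mol.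

The change from the gas phase to the conductor-like model of acetonitrile moves the methoxycarbonyl member's barrier by +2.1 kcal/mol and the 4-methoxyphenyl member's by +1.6 kcal/mol; with its sign, as the 4-methoxyphenyl member's barrier less the methoxycarbonyl member's, the gap reads -1.7 kcal/mol and then -2.2 kcal/mol: a move of 0.5 kcal/mol.

Over 397 counted pairs, made of 293 reactions of this class, a barrier's move has a median size of 0.9 kcal/mol, a gap's move one of 0.7 kcal/mol, and eight of ten gaps move by no more than 1.5 kcal/mol; counted over the 225 pairs whose gap is called in the gas phase: the same order in the conductor-like model of acetonitrile in 173, the other order in 1, too close to call in 51; this pair is one of those counted.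

For a further pair of this class, the gap in the conductor-like model of acetonitrile is estimated as the gap in the gas phase, plus or minus 1.5 kcal/mol in eight cases of ten; a single barrier moves further, though by less than twice as much: 0.9 kcal/mol in the median against 0.7 kcal/mol; the 1.5 kcal/mol comes from the spread of the gaps' moves and holds nothing of the error of the continuum model.

This pair's own move of the gap, 0.5 kcal/mol, lies within the 1.5 kcal/mol of eight in ten; and the order stands: the lower barrier is the 4-methoxyphenyl member's in the gas phase and in the conductor-like model of acetonitrile.

How often such an estimate holds was counted on some computed cases of the class; for further cases it may hold less often.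

Outside that comparison, on the same geometries, the more reliable ωB97M-V/def2-TZVP gives gas-phase barriers of 36.1 kcal/mol for the methoxycarbonyl member and 35.4 kcal/mol for the 4-methoxyphenyl member. By those values the two barriers are too close to rank.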